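On seeing `Clc1ccc([CH:4]=[N+:1]=[N-:9])cc1.C[C:2]#[C:8]C>>C[C:2]1=[C:8](C)[N:9]=[N:1][C@@H:4]1c1ccc(Cl)cc1`, one would look to the diazo carbon C4 as the reactive end of the dipole and to the terminal nitrogen N9 as its electrophilic end. The step drawn here, read from left to right, is a 1,3-dipolar cycloaddition of a diazo compound to an alkyne. Partner A is `[N-:9]=[N+:1]=[CH:4]c1ccc(Cl)cc1`, which bears N1, C4 and N9, and partner B is `C[C:2]#[C:8]C`, which bears C2 and C8. C4 carries one hydrogen and the para-chlorophenyl ring, N1 stands between C4 and N9, and C2 and C8 each carry one methyl group. The alkyne is symmetric in the drawing, and the aryl ring stays on C4 throughout, as C4 becomes a ring carbon. Two bonds form, C4-C2 and N9-C8, and they close a ring of five atoms in the product. C4-N1 drops to a single bond, and C2 and C8 end up joined by a double bond inside that ring.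

The forecaster reasoned that conjugation of the aryl ring with the diazo unit would stabilise the dipole and would make it less reactive. The chlorine at the para position should withdraw electron density mildly and should slightly lower the highest occupied orbital of the dipole. The two methyl groups of the alkyne were expected to weaken its ability to accept electrons. From these effects the forecaster inferred a figure for the barrier. The forecaster argued that the carbon-carbon bond should form ahead of the carbon-nitrogen bond. It reasoned that the dipole carbon would be the more reactive terminus and that the carbon-carbon bond would end up shorter. Both new bonds should stay distant from their final lengths at the saddle point, and the alkyne should stay barely bent. A strongly exothermic closure to a stable ring would also point to an early transition state.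

The calculation locates a saddle point with a single imaginary frequency of 455i cm-1. The path has a single stage. At this point the optimised structure has C4-C2 measuring 2.28 Å at the transition state. The forecast of 2.25 Å for C4-C2 proved 0.03 Å too short, which counts as a hit. The bond on the nitrogen side shows N9-C8 measuring 2.25 Å. The forecast of 2.45 Å for N9-C8 proved 0.20 Å too long. The closed ring has C4-C2 measuring 1.51 Å at the product end of the path and N9-C8 measuring 1.44 Å. Along the imaginary mode, C4-C2 makes up 57% of the stretching of the two forming bonds in the imaginary mode, and N9-C8 makes up 43% of the stretching of the two forming bonds in the imaginary mode.

How far have the electrons moved at this saddle point? The charges are IAO charges and the bond orders are of Wiberg's kind, in the IAO basis, at B3LYP-D3(BJ)/def2-SVP. Across the two partners, partner A has given up 0.04 e of charge at the transition state, and partner B has taken up 0.04 e of charge at the transition state. The old bonds stand at a C4-N1 bond order of 1.25 at the transition state, a C2-C8 bond order of 2.47 and an N9-N1 bond order of 2.27. The new bonds stand at a C4-C2 bond order of 0.28 and an N9-C8 bond order of 0.27. C4-C2 has covered 29% of the way to its product bond order, and N9-C8 has covered 25% of the way to its product bond order. On average the two forming bonds stand at 27% of their change in bond order. The blind forecast that the transition state would be early holds: the transition state is early.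

How high is the climb to this structure? What follows is electronic energy at ωB97M-V/def2-TZVP on geometries from B3LYP-D3(BJ)/def2-SVP in the gas phase, with each barrier counted from the separated molecules, wherever nothing else is named. Over the whole step the calculation gives a reaction energy of -52.7 kcal/mol at ωB97M-V/def2-TZVP//B3LYP-D3(BJ)/def2-SVP in the gas phase, in electronic energy, between the separate, relaxed molecules of the two sides. For the frontier orbitals of the separated partners, the gap from the HOMO of partner A to the LUMO of partner B at B3LYP-D3(BJ)/def2-SVP, 7.2 eV, is larger than the gap from the HOMO of partner B to the LUMO of partner A at B3LYP-D3(BJ)/def2-SVP, 4.9 eV. Partner A needs 19.3 kcal/mol of electronic energy to distort partner A into its transition-state shape at B3LYP-D3(BJ)/def2-SVP in the gas phase. Partner B needs 11.7 kcal/mol of electronic energy to distort partner B into its transition-state shape at B3LYP-D3(BJ)/def2-SVP in the gas phase. Once distorted, the pair meets with an electronic interaction energy of -15.4 kcal/mol between the two distorted partners at the transition state at B3LYP-D3(BJ)/def2-SVP in the gas phase. The 19.3 kcal/mol of electronic energy to distort partner A, the 11.7 kcal/mol of electronic energy to distort partner B and the electronic interaction energy of -15.4 kcal/mol between them add up to the barrier of 15.6 kcal/mol in electronic energy above the separated molecules at B3LYP-D3(BJ)/def2-SVP in the gas phase. The continuum treatments of the medium come next. At B3LYP-D3(BJ)/def2-SVP, in electronic energy, the SMD (solvation model based on density) continuum model of toluene in place of the gas phase raises the barrier, counted from the separated molecules, by 1.5 kcal/mol. At B3LYP-D3(BJ)/def2-SVP, in electronic energy, the SMD (solvation model based on density) continuum model of acetonitrile in place of the gas phase raises the barrier, counted from the separated molecules, by 2.1 kcal/mol. Across the functionals, one set of structures, the saddle point and the minima on both sides as optimised at B3LYP-D3(BJ)/def2-SVP, gives a barrier in electronic energy above the separated molecules in the gas phase of 15.6 kcal/mol at B3LYP-D3(BJ)/def2-SVP, 18.9 kcal/mol at M06-2X/6-311+G(d,p), 19.3 kcal/mol at ωB97X-D/6-311+G(d,p), 21.5 kcal/mol at ωB97X-D/def2-TZVP and 19.1 kcal/mol at ωB97M-V/def2-TZVP. The blind forecast of 14.0 kcal/mol for the barrier in electronic energy above the separated molecules at ωB97M-V/def2-TZVP//B3LYP-D3(BJ)/def2-SVP in the gas phase proved 5.1 kcal/mol too low.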